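`C[C:9]#[CH:3].N=[C:8]=[O:4]`

Student: How high is the barrier when propyne and isocyanic acid close to a four-membered ring, and what does the saddle point look like?

Tutor: Let me begin with a forecaster who saw only the drawings. The forecaster thought that C8 would be the electron-poor centre of its molecule. It reasoned that an alkyne carbon should attack there as the dominant interaction. The forecaster argued that the methyl group should push electron density toward C3, and that it should support positive character at C9. From that it expected the bond from C3 to C8 to be the more developed one at the saddle point, and it expected the bond from C9 to O4 to be still long. The forecaster judged that a four-centre closure of this kind should have poor overlap, so it expected a high barrier. It thought that the need to bend the isocyanate should add to the cost, while the methyl group should take something off. The forecaster reasoned that one advanced bond and one delayed bond should average out, so it guessed a central transition state.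

Now the drawings themselves. The reactants are `C[C:9]#[CH:3]` and `N=[C:8]=[O:4]`, and the product is `[H]/N=[C:8]1/[O:4][C:9](C)=[CH:3]1`. Two new bonds close the ring: C3-C8 forms and C9-O4 forms. The reacting atoms make a ring of four at the transition state. In the product C9-C3 is drawn as a double bond and C8-O4 as a single bond.

The geometry comes next. The calculation gives C3-C8 at 1.74 Å and C9-O4 at 2.14 Å at the transition state. A word on terms: by bond order is meant the Wiberg bond order in the IAO basis, by charge the IAO charge, at B3LYP-D3(BJ)/def2-SVP on the data set's geometries. On the two new bonds, the bond order of C3-C8 at the transition state, 0.58, is larger than that of C9-O4, 0.19. The two old bonds show a bond order of 1.42 for C8-O4 at the transition state and a bond order of 2.15 for C9-C3. On how far each new bond has come: C3-C8 stands at 55% of its change in bond order, and C9-O4 stands at 18% of its change in bond order. For the pair, the two forming bonds have made 37% of their change in bond order on average. The charges in the ring come out as 0.46 e on C8, -0.54 e on O4 and 0.24 e on C9. The fourth ring atom carries -0.28 e on C3.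

Your question about height needs a convention for the energies: barriers are counted from the separate reactants, each as the data set optimised it on its own; unless something else is named they are given in electronic energy, in the gas phase, at B3LYP-D3/TZVP. The energies are the RGD1 data set's own, at B3LYP-D3/TZVP; the set assigned the saddle point to this reaction with a trained classifier and reports no path followed from it at a DFT level; bond orders and charges are ours, at B3LYP-D3(BJ)/def2-SVP on the data set's geometries. For the forward direction the calculation gives a barrier of 52.1 kcal/mol in electronic energy at B3LYP-D3/TZVP in the gas phase (above the separate reactants, each as the data set optimised it on its own). Between the two sides it gives a reaction energy of 5.4 kcal/mol in electronic energy at B3LYP-D3/TZVP in the gas phase (between the molecules of the two sides, each as the data set optimised it on its own). For the way back it gives a 46.8 kcal/mol reverse barrier in electronic energy at B3LYP-D3/TZVP in the gas phase (above the product as the data set optimised it on its own).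

That leaves the four guesses, one at a time. On the carbon-carbon distance: the blind forecast of 1.85 Å for C3-C8 at the transition state came out 0.11 Å too long, which counts as a hit. On the carbon-oxygen distance: the forecast of 2.20 Å for C9-O4 came out 0.06 Å too long, which counts as a hit. On the height: the blind forecast of 38.0 kcal/mol for the barrier in electronic energy at B3LYP-D3/TZVP in the gas phase (above the separate reactants, each as the data set optimised it on its own) came out 14.1 kcal/mol too low. On the look of the saddle point: the blind forecast that the transition state would be central does not hold: the saddle point is early.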